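Both paths start from the same two molecules, `CC[C:2]#[N+:6][CH2-:4]` and `C[C:7]#[C:9]C(F)F`. Both products are drawn with a five-membered ring. C2, N6 and C4 come from the one molecule, C7 and C9 from the other. In the one molecule, C2 carries the ethyl group and C4 is a methylene end. In the other, C7 carries the methyl group and C9 carries the difluoromethyl group. Two bonds form on each path, and the drawn structures tell us which.

Path 1 is drawn as `CC[C:2]#[N+:6][CH2-:4].C[C:7]#[C:9]C(F)F>>CC[C:2]1=[N:6][CH2:4][C:9](C(F)F)=[C:7]1C`: C2-C7 forms and C4-C9 forms, and the product is `CCC1=NCC(C(F)F)=C1C`. Path 2 is drawn as `CC[C:2]#[N+:6][CH2-:4].C[C:7]#[C:9]C(F)F>>CC[C:2]1=[N:6][CH2:4][C:7](C)=[C:9]1C(F)F`: C2-C9 forms and C4-C7 forms, and the product is `CCC1=NCC(C)=C1C(F)F`. The fork, then, is a matter of orientation: which carbon of the triple bond pairs with which end of the other molecule. The drawings settle nothing else. What has to be known? How close have the reacting atoms come at each saddle point? How high does each saddle point stand? Is the gap between the two enough to separate the paths? Has either new bond moved on from its partner?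

Distances are the place to begin. Take the saddle point of the pairing drawn for path 1: C2-C7 at the transition state of path 1, 2.46 Å, is shorter than C4-C9, 2.56 Å. The other pairing has its own pair of distances: C4-C7 at the transition state of path 2, 2.55 Å, is longer than C2-C9, 2.44 Å.

These distances carry no energy, and a comparison of barriers needs a common convention. Unless the sentence names something else, read every energy as electronic energy at ωB97M-V/def2-TZVP on geometries from B3LYP-D3(BJ)/def2-SVP in the gas phase and every barrier as measured from the complex of the two partners. Now the question of height can be put to both paths from the same zero. In the calculation, the barrier in electronic energy above the complex of the two partners at ωB97M-V/def2-TZVP//B3LYP-D3(BJ)/def2-SVP in the gas phase on path 1, 10.3 kcal/mol, and that on path 2, 9.5 kcal/mol, are about the same.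

Can a gap of this size carry a verdict? The barrier in electronic energy above the complex of the two partners at ωB97M-V/def2-TZVP//B3LYP-D3(BJ)/def2-SVP in the gas phase of path 2 and that of path 1 lie 0.8 kcal/mol apart, which counts as about the same. Path 2 and path 1 lie too close to name a winner.

The saddle points themselves still have to be read. Does a difference between two distances mean that one bond has moved on from the other? A distance alone cannot say, and a second yardstick is needed: by bond order is meant the Wiberg bond order in the IAO basis, at B3LYP-D3(BJ)/def2-SVP. Measured that way, C2-C7 and C4-C9 are about equally far along at the transition state of path 1. The same question goes to the other saddle point, and there at the transition state of path 2, C4-C7 and C2-C9 are about equally far along.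

Where on the way from the partners to the ring do these saddle points stand? The transition state is early in both paths. Set beside each other, the two paths are about the same in the mean share of their change in bond order that the two forming bonds have made and the synchronicity, all at the transition state.

What about the two ends of the paths? The rings differ in one placement: the difluoromethyl group stands on C9, and C9 is bonded to C4 in the product of path 1 and to C2 in the product of path 2. How does that placement show in the energy of the whole step? The calculation has it that the reaction energy in electronic energy between the minima at the two ends of the path at ωB97M-V/def2-TZVP//B3LYP-D3(BJ)/def2-SVP in the gas phase on path 1, -93.2 kcal/mol, and that on path 2, -93.8 kcal/mol, are about the same.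

A sceptic also asks to see the barriers a second way, on the same geometries and with the method that produced them. Path 1 has a barrier of 9.3 kcal/mol in electronic energy above the complex of the two partners at B3LYP-D3(BJ)/def2-SVP in the gas phase on path 1. Path 2 has a barrier of 8.6 kcal/mol in electronic energy above the complex of the two partners at B3LYP-D3(BJ)/def2-SVP in the gas phase on path 2.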